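The case for discussion is `FC(F)(F)[C:9]([O:7][C@@H:2](c1ccncc1)[CH:3]=[CH2:6])=[NH:1]>>FC(F)(F)[C:9](=[O:7])[NH:1][CH2:6]/[CH:3]=[CH:2]\c1ccncc1`. On the left, C9 carries a trifluoromethyl group, is joined to O7 by a single bond and is joined to N1, which bears one hydrogen, by a double bond. O7 leads on to C2, a carbon that bears a pyridine ring and also C3. C3 is double-bonded to C6, a methylene end. On the right, O7 and N1 both remain on C9, N1 is bonded to C6, and the pyridine ring and C6 stand cis across the C2-C3 double bond. Comparing the two sides, N1-C6 forms and O7-C2 breaks, C9-O7 rises to a double bond, C2-C3 rises to a double bond, N1-C9 drops to a single bond and C3-C6 drops to a single bond.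

The step drawn here, read from left to right, is a [3,3]-sigmatropic rearrangement of an allylic imidate to an amide (the Overman type).

The forecaster reasoned that the trifluoromethyl group on C9 would withdraw electron density from the imidate and that this polarization would lower the barrier. The forecaster thought the pyridine ring on C2 should lower the barrier somewhat, mistakenly counting on it to stabilise positive character at that carbon; with its nitrogen para to C2, the ring is electron-withdrawing and supports such character poorly. The forecaster expected a favourable exchange of a carbon-nitrogen double bond and a carbon-oxygen single bond for a carbon-oxygen double bond and a carbon-nitrogen single bond. Conjugation of the new alkene with the ring should add to that gain. The forecaster thought the cis alkene would cost some energy.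

How high, then, is the climb? Unless something else is named, an energy here is an electronic energy at ωB97M-V/def2-TZVP on geometries from B3LYP-D3(BJ)/def2-SVP in the gas phase and a barrier is counted from the reactant at its lowest located minimum. This step's numbers are for its chair transition state. The calculation gives a barrier of 37.1 kcal/mol at ωB97M-V/def2-TZVP//B3LYP-D3(BJ)/def2-SVP in the gas phase, in electronic energy, above the reactant at its lowest located minimum. The blind forecast of 26.0 kcal/mol for the barrier in electronic energy above the reactant at its lowest located minimum at ωB97M-V/def2-TZVP//B3LYP-D3(BJ)/def2-SVP in the gas phase turned out 11.1 kcal/mol too low.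

The path also starts from a minimum of its own. For that start the calculation yields a barrier of 36.6 kcal/mol at ωB97M-V/def2-TZVP//B3LYP-D3(BJ)/def2-SVP in the gas phase, in electronic energy, above the minimum at the reactant end of the path.

The level of theory is the next thing to vary. With the saddle point and the minima on both sides kept as optimised at B3LYP-D3(BJ)/def2-SVP, the barrier in electronic energy above the reactant at its lowest located minimum in the gas phase comes to 30.5 kcal/mol at B3LYP-D3(BJ)/def2-SVP, 28.7 kcal/mol at B3LYP-D3(BJ)/6-31G(d), 34.2 kcal/mol at PBE0-D3(BJ)/def2-TZVP, 38.0 kcal/mol at ωB97X-D/def2-SVP and 37.1 kcal/mol at ωB97M-V/def2-TZVP. Taking the shifts in turn, with B3LYP-D3(BJ)/def2-SVP as the reference, B3LYP-D3(BJ)/6-31G(d)//B3LYP-D3(BJ)/def2-SVP gives a barrier, counted from the reactant at its lowest located minimum, that is 1.8 kcal/mol lower, in electronic energy in the gas phase. In the same comparison, with B3LYP-D3(BJ)/def2-SVP as the reference, PBE0-D3(BJ)/def2-TZVP//B3LYP-D3(BJ)/def2-SVP gives a barrier, counted from the reactant at its lowest located minimum, that is 3.7 kcal/mol higher, in electronic energy in the gas phase. Likewise, with B3LYP-D3(BJ)/def2-SVP as the reference, ωB97X-D/def2-SVP//B3LYP-D3(BJ)/def2-SVP gives a barrier, counted from the reactant at its lowest located minimum, that is 7.5 kcal/mol higher, in electronic energy in the gas phase.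

Last comes the surrounding medium. Going from the gas phase to a conductor-like polarizable continuum model of toluene at B3LYP-D3(BJ)/def2-SVP, in electronic energy, lowers the barrier, counted from the reactant at its lowest located minimum, by 1.1 kcal/mol, and going from the gas phase to the SMD (solvation model based on density) continuum model of toluene at B3LYP-D3(BJ)/def2-SVP, in electronic energy, lowers the barrier, counted from the reactant at its lowest located minimum, by 1.6 kcal/mol. For the second solvent, going from the gas phase to a conductor-like polarizable continuum model of acetonitrile at B3LYP-D3(BJ)/def2-SVP, in electronic energy, lowers the barrier, counted from the reactant at its lowest located minimum, by 2.2 kcal/mol, and going from the gas phase to the SMD (solvation model based on density) continuum model of acetonitrile at B3LYP-D3(BJ)/def2-SVP, in electronic energy, lowers the barrier, counted from the reactant at its lowest located minimum, by 2.8 kcal/mol.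

There remains the place where the step leads. The step has a reaction energy of -17.0 kcal/mol at ωB97M-V/def2-TZVP//B3LYP-D3(BJ)/def2-SVP in the gas phase, in electronic energy, between the reactant and the product, each at its lowest located minimum. The blind forecast of -20.0 kcal/mol for the reaction energy in electronic energy between the reactant and the product, each at its lowest located minimum at ωB97M-V/def2-TZVP//B3LYP-D3(BJ)/def2-SVP in the gas phase turned out 3.0 kcal/mol too low. The path has a reaction energy of -17.5 kcal/mol at ωB97M-V/def2-TZVP//B3LYP-D3(BJ)/def2-SVP in the gas phase, in electronic energy, between the minima at the two ends of the path. The path also has a reaction energy of -21.7 kcal/mol at B3LYP-D3(BJ)/def2-SVP in the gas phase, in electronic energy, between the minima at the two ends of the path.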